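`CS[c:8]1o[cH:5][cH:3][cH:6]1.C1CC1[CH:7]=[O:2]>>CS[C@:8]12O[C@H:5]([CH:3]=[CH:6]1)[C@@H:7](C1CC1)[O:2]2`

`CO[c:8]1o[cH:5][cH:3][cH:6]1.C1CC1[CH:7]=[O:2]>>CO[C@:8]12O[C@H:5]([CH:3]=[CH:6]1)[C@@H:7](C1CC1)[O:2]2`

Read from left to right, both reactions drawn here are of one class: each is a hetero-Diels-Alder reaction of a diene with a heterodienophile.

Same in the methylthio member and the methoxy member: the partner and the bonds that change. The partner is cyclopropanecarbaldehyde, with carbonyl carbon C7, carbonyl oxygen O2 and a cyclopropyl ring on C7. The diene is a substituted furan, a five-membered ring of four carbons and one oxygen. C8 and C5 both sit on the ring oxygen; C8-C6 and C5-C3 are drawn double, C3-C6 single. Two bonds form, C5-C7 and C8-O2, and none breaks. C7-O2, C5-C3 and C6-C8 each drop to a single bond, and C3-C6 rises to a double bond.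

The one change sits on C8: a methylthio group, joined through sulfur, in the methylthio member, and a methoxy group, joined through oxygen, in the methoxy member. So the varied group is attached directly to a reacting atom, one that takes a new bond to O2. Each product is a bridged bicycle with C8 and C5 as bridgeheads. Three bridges link them: the ring oxygen, C6 and C3 joined by the double bond, and O2 with C7. C7 carries the cyclopropyl ring, and C8 keeps the varied group.

The barriers are told in electronic energy, in the gas phase; at 1.0 kcal/mol or less a gap counts as too close to call; a barrier means, for both members, the height above the separated molecules; one set of geometries, from B3LYP-D3(BJ)/def2-SVP, serves both levels.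

At M06-2X/def2-TZVP the calculation gives 26.3 kcal/mol for the methylthio member and 20.8 kcal/mol for the methoxy member: the methoxy member has the lower one, by 5.5 kcal/mol.

At ωB97M-V/def2-TZVP one finds a barrier of 24.3 kcal/mol for the methylthio member and of 18.6 kcal/mol for the methoxy member: the methoxy member has the lower one, by 5.7 kcal/mol.

Going from M06-2X/def2-TZVP to ωB97M-V/def2-TZVP, the barrier of the methylthio member moves by -2.0 kcal/mol, that of the methoxy member by -2.2 kcal/mol; taken as the methoxy member's barrier less the methylthio member's, the gap is -5.5 kcal/mol at M06-2X/def2-TZVP and -5.7 kcal/mol at ωB97M-V/def2-TZVP, a move of 0.2 kcal/mol.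

For the 527 pairs counted in this class, which 530 reactions make up, by size, the median move is 0.5 kcal/mol for a barrier and 0.2 kcal/mol for a gap, and eight gaps of ten move by 0.4 kcal/mol or less; counted over the 379 pairs whose gap is called at M06-2X/def2-TZVP: the same order at ωB97M-V/def2-TZVP in 361, the other order in none, too close to call in 18; this pair is one of those counted.

If a further pair of this class is in question, carry the gap over from M06-2X/def2-TZVP to ωB97M-V/def2-TZVP unchanged and allow 0.4 kcal/mol, which covers eight cases of ten; a single barrier is another matter: its median move, 0.5 kcal/mol, is at least twice the gap's, 0.2 kcal/mol; what is counted is how the change of level carries through a pair, not the error of either level.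

This pair's own move of the gap, 0.2 kcal/mol, lies within the 0.4 kcal/mol of eight in ten; the methoxy member has the lower barrier at M06-2X/def2-TZVP and at ωB97M-V/def2-TZVP alike: the order holds.

How often such an estimate holds was counted on some computed cases of the class; for further cases it may hold less often.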